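Start with the groups on the reacting atoms, as drawn. The ketene partner is methylketene, `C[CH:7]=[C:6]=O`. Its end carbon C7 carries one methyl group and one hydrogen and is double-bonded to C6. The central carbon C6 has no carbon substituent of its own: apart from C7, its one neighbour is the ketene oxygen, joined by a second double bond. The other molecule is isobutyraldehyde, `CC(C)[CH:4]=[O:5]`. Its carbonyl carbon C4 carries one hydrogen and an isopropyl group, and is double-bonded to the carbonyl oxygen O5. The branching carbon of that isopropyl group, with its two methyl groups, is attached directly to C4. So the ketene brings a methyl group on C7, the aldehyde brings an isopropyl group on C4, and C6 and O5 bear no alkyl group.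

The two molecules join at two places. The new bond C7-C4 forms between the methyl-bearing ketene carbon and the aldehyde carbon, and the new bond C6-O5 forms between the central ketene carbon and the aldehyde oxygen. C7-C6 drops to a single bond, and C4-O5 drops to a single bond.

The product, `CC(C)[C@@H:4]1[O:5][C:6](=O)[C@@H:7]1C`, is a cyclic ester with a four-membered ring of three carbons and one oxygen. Going round it from the ring oxygen O5, the next atom is C6, the ester carbon, which keeps the ketene oxygen as its carbonyl oxygen. Then comes C7 with its methyl group and hydrogen, then C4 with its isopropyl group and hydrogen, bonded back to O5. The methyl and isopropyl groups therefore end up on neighbouring ring carbons, and C7 and C4 are both drawn as stereocentres.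

As drawn, this reaction is a [2+2] cycloaddition of a ketene with a carbonyl compound to a beta-lactone; a card of that class is counted over 30 such reactions that we have computed ourselves, each with a path that joins its two ends; all of them pair a monosubstituted ketene with an aliphatic aldehyde, come from parent structures in which the group on the ketene's end carbon and the group on the aldehyde's carbonyl carbon are varied, and have 7 to 9 non-hydrogen atoms in all. The level is ωB97M-V/def2-TZVP//B3LYP-D3(BJ)/def2-SVP in the gas phase, the energies are electronic, and a barrier counts from the separated molecules. From 11.7 kcal/mol to 23.1 kcal/mol run the middle eight tenths of the card's barriers; the median of all is 18.2 kcal/mol. As an estimate for a member left out, the median of the others has a mean absolute error of 3.0 kcal/mol; for 50% of the members it lies within two kcal/mol. The card's estimate for this reaction, made without it, comes to 18.2 kcal/mol. Computed for this reaction itself, the barrier is 23.1 kcal/mol. Against the card's middle eight tenths this barrier lies at the span's upper edge. The estimate is 4.9 kcal/mol too low; this miss is larger than the card's mean error, 3.0 kcal/mol. At the saddle point, for C7-C4 the card's middle eight tenths run from 2.32 Å to 2.46 Å, the card's estimate is 2.40 Å, the calculated length 2.32 Å; for C6-O5 the card's middle eight tenths run from 1.59 Å to 1.80 Å, the card's estimate is 1.73 Å, the calculated length 1.79 Å. The saddle point is early, judged by how far the bond changes have come.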